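`C[C:7](C)=[S+:9][O-:4].COC[C:1](C(=O)OC)=[CH2:3]`

Five reacting atoms, C1, C3, O4, S9 and C7, make up the ring in which the bonds change at the saddle point, and the step as drawn is `C[C:7](C)=[S+:9][O-:4].COC[C:1](C(=O)OC)=[CH2:3]>>COC[C@:1]1(C(=O)OC)[C:7](C)(C)[S:9][O:4][CH2:3]1`. As drawn, from left to right, this step is a 1,3-dipolar cycloaddition of a sulfine (a thiocarbonyl oxide) to an alkene. In the sulfine `C[C:7](C)=[S+:9][O-:4]`, C7 carries two methyl groups and a double bond to S9, and S9 carries O4, with a formal plus charge on S9 and a formal minus charge on O4. The alkene `[CH2:3]=[C:1](COC)C(=O)OC` has a methylene end, C3, double-bonded to C1, and C1 carries a methoxycarbonyl group and a methoxymethyl group. Two bonds form: C7-C1 joins the two carbon ends, and O4-C3 joins the sulfine oxygen to the methylene end. C7-S9 drops to a single bond, and C1-C3 drops to a single bond. New in the product `COC[C@@:1]1(C(=O)OC)[CH2:3][O:4][S:9][C:7]1(C)C` is a five-membered ring of three carbons, one sulfur and one oxygen: S9 and O4 are formally neutral, C1 is a stereocentre holding the ester and methoxymethyl groups, C7 holds its two methyl groups, and C3 is a ring methylene. Both barriers count from the separated molecules, at B3LYP-D3(BJ)/def2-SVP in the gas phase, with geometries and harmonic frequencies of that level; in this class two molecules meet at the saddle point. At absolute zero the vibrations still hold energy, the zero-point energy; its change up to the saddle point corrects the electronic barrier. This step has an electronic barrier of 7.5 kcal/mol; with zero-point energy it stands at 9.0 kcal/mol: a correction of +1.5 kcal/mol. Four in five of 491 counted steps of the class show a correction from +1.3 kcal/mol to +1.8 kcal/mol, median +1.5 kcal/mol; this step's correction lies inside that range. On a further step of the class add 1.5 kcal/mol to the electronic barrier and keep a margin of 0.3 kcal/mol: that held in at least four of five counted steps. On this step the rule predicts 9.0 kcal/mol, the calculation finds 9.0 kcal/mol, 0.0 kcal/mol away, inside the margin. A basis as small as def2-SVP describes oxidised sulfur poorly. On the same geometries the more reliable ωB97M-V/def2-TZVP gives this step an electronic barrier of 20.5 kcal/mol.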